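Notes to self, for later. `C[C:4](C)=[NH:9].C[CH:5](N)N>>C[C:4](C)([NH2:9])[C:5](C)(N)N` is the first reaction, and `CN[CH:7]=[CH2:1].C[O:6][CH3:11]>>CN[CH:7]([O:6]C)[CH2:1][CH3:11]` is the second reaction. I read each drawing atom by atom, left side and then right side, and keep the labels in view.

Into the first reaction go `C[C:4](C)=[NH:9]` and `C[CH:5](N)N`. The imine comes with C4 carrying two methyl groups and a double bond to N9, and N9 carries one hydrogen. The diamine has its two amino groups on one carbon: C5 carries those, a methyl group and H5. Now the changes, read from left to right. C5-C4 forms, and that is the new carbon-carbon bond. H5 goes from C5 to N9: H5-N9 forms and C5-H5 breaks. C4-N9 drops to a single bond. The tally: two bonds form, one breaks, and the double bond of the imine is gone. At the end stands `C[C:4](C)([NH2:9])[C:5](C)(N)N`. N9 is now an amino group with two hydrogens, and C5 has lost its one hydrogen. C4 carries its two methyl groups, N9 and C5, and C5 carries its methyl group, its two amino groups and C4. Neither carbon has a hydrogen on it in the product. The methyl groups and the amino groups of the diamine are untouched throughout. At the transition state the reacting atoms C4, N9, H5 and C5 form a ring of four atoms. All barriers here stand at ωB97M-V/def2-TZVP on geometries from B3LYP-D3(BJ)/def2-SVP in the gas phase; each barrier is counted from the separated molecules. Zero-point and thermal terms come from a frequency calculation at B3LYP-D3(BJ)/def2-SVP, at 298.15 K. The first reaction's barrier in kcal/mol: electronic energy 81.4; with zero-point energy 79.3; enthalpy 78.9; free energy (harmonic, 1 atm) 91.8; free energy (low modes after Grimme, 1 M) 90.2.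

The second reaction takes `CN[CH:7]=[CH2:1]` and `C[O:6][CH3:11]`. The enamine has a methylamino group on C7, and C7 has a double bond to C1, a methylene end. C7 also bears one hydrogen. The ether is dimethyl ether: O6 is bonded to C11 and to a second methyl carbon. C11-C1 forms, and O6-C7 forms. C11-O6 breaks. C7-C1 drops to a single bond. The methyl group of C11 goes from O6 to C1, and O6 with its remaining methyl group goes onto C7. The product is `CN[CH:7]([O:6]C)[CH2:1][CH3:11]`. C1 and C11 now make up an ethyl group on C7. C7 carries that ethyl group, the methoxy group, the methylamino group and its hydrogen. The methylamino group and the two hydrogens on C1 are untouched. The reacting atoms C1, C7, O6 and C11 make a ring of four atoms at the transition state. The second reaction's barrier in kcal/mol: electronic energy 82.0; with zero-point energy 80.7; enthalpy 80.6; free energy (harmonic, 1 atm) 90.9; free energy (low modes after Grimme, 1 M) 89.6. From 1 atm to 1 M both free-energy barriers fall by 1.9 kcal/mol at 298.15 K (RT ln 24.46): in each reaction two molecules become one saddle point. Apart from the standard state, the last step moves the first reaction's barrier by about +0.4 and the second's by about +0.6 kcal/mol: the low modes' treatment after Grimme.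

Back to the drawings, side by side. In each one a single bond ends up split across a double bond: two bonds form, one breaks, and the double bond drops to a single bond. Each product holds a new carbon-carbon bond. The double bond that changes joins carbon to nitrogen in the imine and carbon to carbon in the enamine. The bond that breaks joins carbon to hydrogen in the diamine and carbon to oxygen in the ether. The other new bond joins nitrogen to hydrogen in the first reaction and oxygen to carbon in the second reaction. The first reaction's product ends with three amino groups, two of them on one carbon; the second reaction's product ends with one methylamino group and one methoxy group on one carbon. Next I line up the atoms at the changing bonds in the two drawings, imine with enamine and diamine with ether. In the first reaction a hydrogen is among the atoms whose bonds form or break, in the second reaction none is; both start from two molecules and end as one; the two are paired because their electronic barriers lie within 5.0 kcal/mol, their heavy atoms within three, they share no molecule and are not of one class. In electronic energy and in free energy (low modes after Grimme, 1 M) alike the two barriers lie within 1.0 kcal/mol of each other. Step by step, the first reaction's barrier less the second's changes by -0.8 with zero-point energy, by -0.3 on the way to enthalpy, by +2.6 on the way to free energy and by -0.3 kcal/mol in the last step: together +1.2 kcal/mol, from -0.6 kcal/mol in electronic energy to +0.6 kcal/mol in free energy (low modes after Grimme, 1 M); a plus raises the first reaction's barrier against the second's. No other step moves the gap as far as the step to free energy does; that step leads in 42 of every 100 pairs of this kind (a hydrogen at the changing bonds in one reaction alone; both from two molecules to one) chosen as this one is, computed alike, in which one step leads at all; the parts of the step to free energy and of zero-point energy have opposite signs. From enthalpy to free energy (harmonic, 1 atm) the first reaction's barrier shifts by +12.9 and the second reaction's by +10.3 kcal/mol; 2.6 kcal/mol lies between the two steps, and the higher one is the first reaction's. The first reaction's step from enthalpy to free energy (harmonic, 1 atm), +12.9 kcal/mol, by its parts: +10.8 from translation, +6.0 from rotation, -3.9 kcal/mol from vibrations. Of the second reaction's step of +10.3 kcal/mol from enthalpy to free energy (harmonic, 1 atm), translation gives +10.7, rotation +4.9, the vibrations -5.3 kcal/mol. 1.4 kcal/mol from the vibrations and, the same way, 1.2 kcal/mol from the motion of whole molecules (translation and rotation) make up the gap between the two steps; the larger of the two differences comes from the vibrations in 17 of 100 pairs of this kind in which this step leads. In this pair, as in 67 of 100 of its kind, the lower zero-point step is that of the reaction with a hydrogen among the atoms whose bonds form or break; here every pair of the kind is counted, whichever step leads, and only the two zero-point steps are compared.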